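What do the drawn structures say before any number is asked for? The reactant `C[C:4](C)=[CH:5][CH:3]=[O:7]` is a chain of four reacting atoms. C4 carries two methyl groups and is drawn with a double bond to C5. C5 bears one hydrogen and is joined to C3, the aldehyde carbon, which bears a hydrogen and the doubly bonded oxygen O7. The product `C[C:4]1(C)[O:7][CH:3]=[CH:5]1` is a ring of four atoms in which O7 sits next to the carbon with the two methyl groups. One bond forms, C4-O7, and none breaks. C4-C5 drops to a single bond, C3-C5 rises to a double bond, and C3-O7 drops to a single bond.

What would one expect from that alone? The forecaster reasoned that the new bond and the shifting double bonds are coupled through one cyclic array of electrons, so it expected the path to run in one stage. The forecaster judged the closure to be strongly endothermic, since a conjugated enal with its carbon-oxygen double bond would be traded for a small ring with a weaker single bond. It therefore expected a late transition state, with the ring nearly closed. The forecaster argued that conjugation would have to be given up before the new bond could pay anything back, so the barrier should be large. The forecaster thought the two methyl groups would help the closure and also stabilise the reactant alkene, and that their net effect on the barrier would be small.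

Before any energy can be read, its convention has to be known: unless something else is named, an energy here is an electronic energy at B3LYP-D3(BJ)/def2-SVP in the gas phase, and a barrier is counted from the minimum at the reactant end of the path. A word on how far a bond has come needs a definition too: the bond orders are of Wiberg's kind, in the IAO basis.

Now the path, from the reactant end. How close has O7 come to C4 on the way up, and what has that cost? In the calculation, 27% into the stretch of the path in which the bonds change, the electronic energy at B3LYP-D3(BJ)/def2-SVP in the gas phase stands at 50.6 kcal/mol above the minimum at the reactant end of the path; C4-O7 is 2.14 Å long (bond order 0.31). Where is the top? The transition state comes at 38% of the stretch of the path in which the bonds change. The climb to it comes out as a 51.6 kcal/mol barrier in electronic energy above the minimum at the reactant end of the path at B3LYP-D3(BJ)/def2-SVP in the gas phase. A second functional on the same geometries gives a 49.2 kcal/mol barrier in electronic energy above the minimum at the reactant end of the path at ωB97M-V/def2-TZVP//B3LYP-D3(BJ)/def2-SVP in the gas phase. On the height, the blind forecast of 42.0 kcal/mol for the barrier in electronic energy above the minimum at the reactant end of the path at B3LYP-D3(BJ)/def2-SVP in the gas phase was 9.6 kcal/mol too low.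

How does the saddle point stand in terms of the bonds? The blind forecast that the transition state would be late does not hold: judged by how far the bond changes have come, the transition state is central.

Next to look at is the product end of the stretch, and again the distance between C4 and O7 with the energy there. The computed path shows that 97% into the stretch of the path in which the bonds change, the electronic energy at B3LYP-D3(BJ)/def2-SVP in the gas phase stands at 36.4 kcal/mol above the minimum at the reactant end of the path; C4-O7 is 1.63 Å long (bond order 0.82). As for the course of the bond changes, the blind forecast that the path would run in one stage holds: along the path the bonds change in one stage.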